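Rings first. `c1cc([C@]2(CC[CH2:5][N:4]([CH2:1]2)[C:3](=[O:2])C(F)(F)F)C2CCN(Cc3ccc(cc3)Br)CC2)ccc1`, compound P, is built on a piperidine ring whose nitrogen is N4. C1 joins N4 to a quaternary ring carbon, and that carbon carries a phenyl ring plus a second piperidine, attached through the ring carbon opposite its nitrogen. That second nitrogen holds a para-bromobenzyl group, and N4 holds a trifluoroacetyl group through C3. `c1c(c(ccc1N1C(=O)O[C@H](C1)Cn1nncc1)N1C[CH2:9][N:10]([CH2:7]C1)[C:8](=[O:6])[C:11](C)(C)C)F`, compound Q, is built on a piperazine ring whose nitrogen N10 holds a tert-butyl carbonyl group through C8. The far piperazine nitrogen is bonded to a fluorinated benzene ring, which leads at its para position to the nitrogen of an oxazolidinone ring, and a methylene on that ring carries a triazole.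

Each shows a turn around the carbon-nitrogen bond of a tertiary amide. The local picture is alike: a carbonyl carbon sits on a ring nitrogen, and that nitrogen has a ring methylene on each flank, C1 and C5 in one case, C7 and C9 in the other. The third group on the carbonyl carbon differs: a trifluoromethyl on C3, and the quaternary carbon C11 of the tert-butyl on C8. The flanks differ too, with C1 leading to the quaternary ring carbon, while C7 and C9 both lead toward the far piperazine nitrogen. The neural network potential OrbMol v2 gave energies and structures.

Start with the trifluoroacetyl case, and watch which flank shares a side with the oxygen, as this tells the two minima apart. In the first minimum C1 of compound P stands on the side of O2, and in the second minimum C5 does. C3-N4 of compound P is 1.35 Å in the first minimum, 1.42 Å at the saddle and 1.35 Å in the second minimum. Barriers start from the starting form, as gas-phase electronic energy. The path crosses a 17.1 kcal/mol barrier for compound P. Each barrier comes from one starting conformer only. The end of compound P lies at 0.8 kcal/mol against the start, which counts as level.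

On to the tert-butyl case, with the same flank check first. In the first minimum C9 of compound Q stands on the side of O6, and in the second minimum C7 does. At the transition state both groups on N10 of compound Q lean toward O6, one on each face of the carbonyl plane. Now the numbers for the turn itself, read along the three points. In the first minimum the torsion O6-C8-N10-C9 of compound Q is about 5°, at the saddle point 61°, in the second minimum about 170°. At the saddle point the torsion O6-C8-N10-C7 of compound Q comes to -62°; it is about 155° in the first minimum and about -5° in the second minimum. C8-N10 of compound Q moves from 1.38 Å through 1.44 Å in the transition structure to 1.37 Å. In the first minimum the sum of the three bond angles at N10 of compound Q is 354°, at the saddle point about 335°, in the second minimum 360°. C8-O6 of compound Q moves from 1.22 Å through 1.20 Å in the transition structure to 1.22 Å. C8-C11 of compound Q reads 1.52 Å at the saddle point, against 1.54 Å in the first minimum and 1.54 Å in the second minimum. Here we get a saddle point 11.9 kcal/mol above the start for compound Q. The profile also holds a return barrier of compound Q of 10.5 kcal/mol. A single way over the top was computed per molecule, and more may exist. Counted from the start, the final form of compound Q is 1.4 kcal/mol higher. OrbMol v2 aims to copy ωB97M-V in def2-TZVPD.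

Now put the two profiles side by side, taking the top of each. Compound Q passes over a barrier 5.2 kcal/mol lower than that of compound P. Keep the drawings in view here: trifluoromethyl against tert-butyl at the carbonyl, and piperidine against piperazine at the nitrogen. These molecules differ in more than the groups beside the axis.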